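`C[S@@:6](=[O:4])[CH2:3][CH2:9]C=O>>C[S:6][OH:4].O=C[CH:9]=[CH2:3]`

`CN(C)C(=O)[CH2:9][CH2:3][S@@:6](C)=[O:4]>>CN(C)C(=O)[CH:9]=[CH2:3].C[S:6][OH:4]`

Each of the two reactions drawn here, read from left to right, is a sulfoxide syn elimination.

The single change between the two structures is the group on C9: the formyl member carries an aldehyde group there, and the dimethylcarbamoyl member carries an amide carbonyl whose nitrogen holds two methyl groups. The rest of the drawing is the same. Each molecule is a methyl sulfoxide with a short chain on sulfur: S6 holds a methyl group, O4 and C3; C3 is a methylene joined to C9; and C9 is a methylene that holds H9 and the changed group.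

In both reactions H9 leaves carbon for the sulfoxide oxygen: the H9-C9 bond breaks and the H9-O4 bond forms. The C3-S6 bond breaks as well, which parts the sulfur from the chain, and C9-C3 rises to a double bond while S6-O4 drops to a single bond. The changed group sits directly on C9, an atom that loses its bond to H9, and one bond away from C3, which loses its bond to S6.

The sulfur fragment comes off as methanesulfenic acid, with S6 bonded to its methyl group and to O4, and O4 bonded to the former H9; both members give this product. The other product is an alkene with the changed group on C9: acrolein from the formyl member, and the dimethylamide of acrylic acid from the dimethylcarbamoyl member.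

One set of geometries, from B3LYP-D3(BJ)/def2-SVP, serves both levels; a barrier means, for both members, the height above the reactant at its lowest located minimum; two barriers that lie 1.0 kcal/mol or less apart count as too close to call; every barrier below is an electronic energy in the gas phase.

At B3LYP-D3(BJ)/def2-SVP the calculation gives 13.7 kcal/mol for the formyl member and 19.0 kcal/mol for the dimethylcarbamoyl member; the formyl member's is the lower by 5.3 kcal/mol.

The barriers at B3LYP-D3(BJ)/def2-TZVP are 19.6 kcal/mol for the formyl member and 24.8 kcal/mol for the dimethylcarbamoyl member, a gap of 5.2 kcal/mol with the formyl member as the lower.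

From B3LYP-D3(BJ)/def2-SVP to B3LYP-D3(BJ)/def2-TZVP the formyl member's barrier moves by +5.9 kcal/mol and the dimethylcarbamoyl member's by +5.8 kcal/mol; taken as the dimethylcarbamoyl member's barrier less the formyl member's, the gap is +5.3 kcal/mol at B3LYP-D3(BJ)/def2-SVP and +5.2 kcal/mol at B3LYP-D3(BJ)/def2-TZVP, a move of 0.1 kcal/mol.

Over 74 counted pairs, made of 69 reactions of this class, the same change of level moves a barrier by 6.2 kcal/mol in the median and a pair's gap by 0.7 kcal/mol, sizes without sign; eight of ten gaps move by 1.5 kcal/mol or less; counted over the 59 pairs whose gap is called at B3LYP-D3(BJ)/def2-SVP: the same order at B3LYP-D3(BJ)/def2-TZVP in 54, the other order in none, too close to call in 5; this pair is among those counted.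

As for a further pair of this class, the gap at B3LYP-D3(BJ)/def2-SVP stands for the gap at B3LYP-D3(BJ)/def2-TZVP, give or take 1.5 kcal/mol in eight cases of ten; the barriers themselves move at least twice as far: 6.2 kcal/mol in the median against 0.7 kcal/mol; none of these numbers says how accurate either level is.

Worked on this pair: a move of 0.1 kcal/mol, within the allowance of 1.5 kcal/mol; and the order stands: the lower barrier is the formyl member's at B3LYP-D3(BJ)/def2-SVP and at B3LYP-D3(BJ)/def2-TZVP.

How often such an estimate holds was counted on some computed cases of the class; for further cases it may hold less often.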